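On seeing the two structures, the forecaster thought of a cycloaddition in which a three-atom unit adds across a triple bond. The drawn structures say this much: partner A is `[CH:5]#[N+:4][NH-:1]`, which bears N1, N4 and C5, and partner B is `C[C:2]#[C:9]SC`, which bears C2 and C9. In the product `CS[c:9]1[cH:5][n:4][nH:1][c:2]1C` the new bonds are C5-C9 and N1-C2, and the ring as drawn has five members, with the methylthio group on C9 and a methyl group on C2.

The forecaster reasoned that two sigma bonds would be bought with two pi bonds and that the ring would be an especially stable one. It reasoned that so much energy would be released that the saddle point should come early, with both new bonds still long. For the lengths, the forecaster argued that the sulfur lone pair would push electron density toward C2 and that C9 would be left as the more electrophilic carbon of the triple bond. It thought that the frontier orbital of the three-atom unit would be concentrated on its carbon end. The contact between the two carbon atoms was therefore expected to be the shorter one. The contact from nitrogen to the methyl-bearing carbon was expected to be noticeably longer. For the barrier, the forecaster judged that the three-atom unit would be reactive in itself. It reasoned that counting from the complex would add the binding of that complex to the climb, and that the two substituents on the triple bond would add some further cost.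

The optimised saddle point has the reacting atoms in a ring of five atoms and shows a single imaginary frequency of 383i cm-1. Along the carbon-carbon contact the geometry has a C5-C9 distance of 2.34 Å at the transition state. The forecast of 2.20 Å for C5-C9 came out 0.14 Å too short, which counts as a hit. For the other contact the same structure has an N1-C2 distance of 2.39 Å. On that nitrogen-carbon separation, the forecast of 2.55 Å for N1-C2 came out 0.16 Å too long. At the far end of the reaction coordinate the calculation finds a C5-C9 distance of 1.42 Å at the product end of the path and an N1-C2 distance of 1.36 Å.

How far have the bonds changed at the saddle point? For what comes next, bond orders are Wiberg bond orders in the IAO basis and charges are IAO charges, at B3LYP-D3(BJ)/def2-SVP. By that measure, the bond order of C5-C9 at the transition state, 0.22, and that of N1-C2, 0.20, are about the same. The bonds that are already present in the two molecules show a bond order of 1.48 for N4-N1 at the transition state, a bond order of 2.15 for C5-N4 and a bond order of 2.49 for C9-C2. Expressed as progress, the two forming bonds have made 16% of their change in bond order on average. The analysis also yields a synchronicity of 0.95 at the transition state. As to where the saddle point lies along the path, the blind forecast that the transition state would be early holds: the transition state is early.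

The frontier orbitals and the flow of charge come next. Among the two possible pairings, the gap from the HOMO of partner B to the LUMO of partner A at B3LYP-D3(BJ)/def2-SVP, 5.1 eV, is smaller than the gap from the HOMO of partner A to the LUMO of partner B at B3LYP-D3(BJ)/def2-SVP, 6.7 eV. In terms of charge, partner A has given up 0.05 e of charge at the transition state.

The energies remain. As a convention, energies are given in electronic energy at PBE0-D3(BJ)/def2-TZVP//B3LYP-D3(BJ)/def2-SVP in the gas phase, unless something else is named, and a barrier is counted from the complex of the two partners. Bending the two molecules into their saddle-point shapes has a price, and the electronic distortion energy of partner A at B3LYP-D3(BJ)/def2-SVP in the gas phase, 10.6 kcal/mol, is larger than that of partner B, 7.2 kcal/mol. Against this cost stands an electronic interaction energy of -11.2 kcal/mol between the two distorted partners at the transition state at B3LYP-D3(BJ)/def2-SVP in the gas phase. Counted from the free molecules, the geometry level has a barrier of 6.5 kcal/mol in electronic energy above the separated molecules at B3LYP-D3(BJ)/def2-SVP in the gas phase. The whole step comes with a -107.0 kcal/mol reaction energy in electronic energy between the minima at the two ends of the path at PBE0-D3(BJ)/def2-TZVP//B3LYP-D3(BJ)/def2-SVP in the gas phase. The climb itself comes out as a barrier of 12.6 kcal/mol in electronic energy above the complex of the two partners at PBE0-D3(BJ)/def2-TZVP//B3LYP-D3(BJ)/def2-SVP in the gas phase. The blind forecast of 13.0 kcal/mol for the barrier in electronic energy above the complex of the two partners at PBE0-D3(BJ)/def2-TZVP//B3LYP-D3(BJ)/def2-SVP in the gas phase came out 0.4 kcal/mol too high, which counts as a hit.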